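Start with what sits around the reacting carbons. The furan `Br[c:7]1[cH:2][cH:5]o[cH:6]1` carries its bromine on C7, and C7 is joined to C6, one of the two carbons beside the ring oxygen. The other carbon beside the oxygen is C5, and its neighbour C2 bears only hydrogen. In the alkene partner `C/[CH:1]=[CH:8]/C=O`, C1 holds the methyl group and C8 holds the aldehyde group. The product `C[C@H:1]1[C@H:6]2O[C@H:5]([CH:2]=[C:7]2Br)[C@@H:8]1C=O` shows what has to happen. C5-C8 forms and C6-C1 forms, so a new carbon ring closes across the furan with the oxygen left as a bridge. C8-C1 drops to a single bond, and the double bond that remains in the product lies at C2-C7, with the bromine still on C7. At the transition state the reacting atoms form a ring of six atoms, and the approach is endo, with the enal s-cis.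

How high is the saddle point, and what does that figure depend on once the kind of energy is changed? A convention comes before any value: energies are given in electronic energy at ωB97M-V/def2-TZVP//B3LYP-D3(BJ)/def2-SVP in the gas phase, unless something else is named, and a barrier is counted from the separated molecules. On that footing the climb comes out as a barrier of 19.4 kcal/mol in electronic energy above the separated molecules at ωB97M-V/def2-TZVP//B3LYP-D3(BJ)/def2-SVP in the gas phase.

What do the vibrations add? For the zero-point step, going from electronic energy to electronic energy with zero-point energy at B3LYP-D3(BJ)/def2-SVP in the gas phase raises the barrier, counted from the separated molecules, by 1.6 kcal/mol. With that term included, the same saddle point stands at a barrier of 21.0 kcal/mol in electronic energy with zero-point energy above the separated molecules at ωB97M-V/def2-TZVP//B3LYP-D3(BJ)/def2-SVP in the gas phase. For the thermal step, going from electronic energy to enthalpy at B3LYP-D3(BJ)/def2-SVP in the gas phase moves the barrier, counted from the separated molecules, by 0.8 kcal/mol, which counts as about the same. The computed result in that kind is a barrier of 20.3 kcal/mol in enthalpy above the separated molecules at ωB97M-V/def2-TZVP//B3LYP-D3(BJ)/def2-SVP in the gas phase.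

Then comes the step a chemist cares about when two molecules become one. Here going from electronic energy to free energy (harmonic, 1 atm) at B3LYP-D3(BJ)/def2-SVP in the gas phase raises the barrier, counted from the separated molecules, by 15.0 kcal/mol. The calculation then arrives at a barrier of 34.4 kcal/mol in free energy (harmonic, 1 atm) above the separated molecules at ωB97M-V/def2-TZVP//B3LYP-D3(BJ)/def2-SVP in the gas phase.

How are the softest vibrations handled? In the treatment after Grimme, the entropy of each vibration is placed between that of a harmonic oscillator and that of a free rotor, moving toward the rotor as the vibration gets softer, while zero-point energy and enthalpy stay harmonic. Treated this way, the step shows a barrier of 34.8 kcal/mol in free energy (low modes after Grimme, 1 atm) above the separated molecules at ωB97M-V/def2-TZVP//B3LYP-D3(BJ)/def2-SVP in the gas phase.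

What remains is the standard state. With the Grimme treatment kept, the model yields a barrier of 32.9 kcal/mol in free energy (low modes after Grimme, 1 M) above the separated molecules at ωB97M-V/def2-TZVP//B3LYP-D3(BJ)/def2-SVP in the gas phase. With plain harmonic entropies, the same saddle point has a barrier of 32.5 kcal/mol in free energy (harmonic, 1 M) above the separated molecules at ωB97M-V/def2-TZVP//B3LYP-D3(BJ)/def2-SVP in the gas phase.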